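Let us begin with the ring in which the bonds change, and to find it we write the step on the board: `Br[C:2]([CH:7]=[CH2:9])=[CH2:1].CCC(=O)/[CH:6]=[CH:5]\C>>CCC(=O)[C@H:6]1[CH2:9][CH:7]=[C:2](Br)[CH2:1][C@H:5]1C`. At the saddle point the reacting atoms form a ring of six atoms. Reading the labels round that ring, we pass C1, C2, C7, C9, C6 and C5. As drawn, from left to right, this step is a Diels-Alder reaction.

On the left, C1 and C9 are the two methylene ends of the bromine-bearing partner, and C2 carries the bromine. C5 and C6 are the two carbons of the double bond in the other partner: C5 carries a methyl group, C6 the propanoyl group. Two bonds form, C9-C6 and C1-C5. C9-C7 drops to a single bond, C2-C1 drops to a single bond, C6-C5 drops to a single bond, and C7-C2 rises to a double bond. The saddle point is exo, with propanoyl as the reference group, and has the propanoyl carbonyl s-cis to the reacting C6-C5 double bond.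

We located this saddle point and the minima on both sides at B3LYP-D3(BJ)/def2-SVP; every other level here is a single point on those geometries. What do we ask of it? How high does the saddle point stand above the separated molecules? And how far does that number differ from one level to the next?

Energies are given in electronic energy at B3LYP-D3(BJ)/def2-SVP in the gas phase and a barrier is counted from the separated molecules, unless something else is named. We take the levels in the order of their names, one functional and then one basis set. Changing the functional on the same basis set, we find that from B3LYP-D3(BJ)/def2-SVP to ωB97X-D/def2-SVP//B3LYP-D3(BJ)/def2-SVP the barrier, counted from the separated molecules, rises by 4.0 kcal/mol; both barriers are in electronic energy in the gas phase. With the basis set changed too, from B3LYP-D3(BJ)/def2-SVP to ωB97X-D/def2-TZVP//B3LYP-D3(BJ)/def2-SVP the barrier, counted from the separated molecules, rises by 6.6 kcal/mol; both barriers are in electronic energy in the gas phase.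

Now the barriers themselves, in that same order of levels. Level after level on the same structures (the saddle point and the minima on both sides, from B3LYP-D3(BJ)/def2-SVP), the barrier in electronic energy above the separated molecules in the gas phase reads 12.8 kcal/mol at B3LYP-D3(BJ)/def2-SVP, 16.8 kcal/mol at ωB97X-D/def2-SVP and 19.4 kcal/mol at ωB97X-D/def2-TZVP.

What lies between the two sides of the step, with `CCC(=O)[C@H]1CC=C(Br)C[C@H]1C` on the right? The calculation arrives at a reaction energy that comes to -45.1 kcal/mol in electronic energy between the separate, relaxed molecules of the two sides at B3LYP-D3(BJ)/def2-SVP in the gas phase. Next comes a reaction energy that comes to -53.7 kcal/mol in electronic energy between the separate, relaxed molecules of the two sides at ωB97X-D/def2-SVP//B3LYP-D3(BJ)/def2-SVP in the gas phase. The last entry on our board is a reaction energy that comes to -47.3 kcal/mol in electronic energy between the separate, relaxed molecules of the two sides at ωB97X-D/def2-TZVP//B3LYP-D3(BJ)/def2-SVP in the gas phase.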